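As drawn, the reactant `[H]/[N:1]=[C:6](\C)[CH2:2][C:7](C)(O)[OH:4]` carries an imine nitrogen N1 on C6, which also bears a methyl group. C6 is joined through the methylene carbon C2 to C7. C7 holds a methyl group and two hydroxyl groups, one of them made up of O4 and H4. Counting N1, C6, C2, C7, O4 and H4 gives six atoms, so H4 can reach N1 by closing a six-membered ring. The products are `C[C:7](=[O:4])O` and `[CH2:2]=[C:6](C)[NH2:1]`. To get there, N1-H4 forms, O4-H4 breaks and C7-C2 breaks. In the drawn structures C7-O4 rises to a double bond, C2-C6 rises to a double bond, and C6-N1 drops to a single bond.

What would one expect from these structures alone? The forecaster reasoned that the imine nitrogen should accept a hydrogen readily and that the hydroxyl hydrogen should be fairly acidic. It therefore expected the hydrogen shift to begin the process, with the cleavage of the carbon-carbon bond coming later. The forecaster thought that both changes would nevertheless pass through a single saddle point, with no intermediate expected between them. The forecaster judged that the step should release energy and that the hydrogen transfer should be easy, so it expected a central transition state. The forecaster argued that the second hydroxyl group on C7 would support the departing fragment. It expected this, along with the nitrogen acceptor, to keep the barrier below that of a plain hydrocarbon case.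

Two conventions are needed for following the path: unless something else is named, an energy here is an electronic energy at B3LYP-D3(BJ)/def2-SVP in the gas phase, and a barrier is counted from the minimum at the reactant end of the path; and the bond orders are of Wiberg's kind, in the IAO basis and the charges are IAO charges.

At the reactant end the thing to look at is where H4 stands between O4 and N1, and what the carbon-carbon bond looks like there. The calculation gives that at 3% of the stretch of the path in which the bonds change the electronic energy at B3LYP-D3(BJ)/def2-SVP in the gas phase is 3.4 kcal/mol above the minimum at the reactant end of the path, with N1-H4 at 1.64 Å (bond order 0.17), O4-H4 at 1.00 Å (0.71), C7-C2 at 1.57 Å (0.92).

How high is the climb from there? The calculation gives a barrier of 22.6 kcal/mol in electronic energy above the minimum at the reactant end of the path at B3LYP-D3(BJ)/def2-SVP in the gas phase. On the same geometries a second functional gives a barrier of 27.1 kcal/mol in electronic energy above the minimum at the reactant end of the path at ωB97M-V/def2-TZVP//B3LYP-D3(BJ)/def2-SVP in the gas phase. Regarding the height, the blind forecast of 30.0 kcal/mol for the barrier in electronic energy above the minimum at the reactant end of the path at B3LYP-D3(BJ)/def2-SVP in the gas phase came out 7.4 kcal/mol too high.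

Where on the path does the top lie? By the calculation, the transition state comes at 48% of the stretch of the path in which the bonds change. On its character, the blind forecast that the transition state would be central does not hold: judged by how far the bond changes have come, the transition state is late.

The next question is how the two bonds to H4 relate to each other. According to the calculation, along the path N1-H4 and O4-H4 change together. The carbon-carbon bond remains to be placed against them. On the sequence, the blind forecast that N1-H4 would change before C7-C2 along the path holds: along the path N1-H4 changes before C7-C2. As to whether the path pauses anywhere between these changes, the forecast that the path would run in one stage holds: along the path the bonds change in one stage.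

At the product end the same three distances are worth reading again, now with the two fragments in view. The calculation gives that at 99% of the stretch of the path in which the bonds change the electronic energy at B3LYP-D3(BJ)/def2-SVP in the gas phase is 10.2 kcal/mol above the minimum at the reactant end of the path, with N1-H4 at 1.02 Å (bond order 0.85), O4-H4 at 1.89 Å (0.05), C7-C2 at 2.39 Å (0.11).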